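The ring in which the bonds change has six atoms at the saddle point, and the reaction as drawn says which six: `Br[C:1]([CH:3]=[CH2:5])=[CH2:2].CNC(=O)[CH:7]=[CH2:6]>>CNC(=O)[C@@H:7]1[CH2:5][CH:3]=[C:1](Br)[CH2:2][CH2:6]1`. The step drawn here, read from left to right, is a Diels-Alder reaction. Read the labels around the ring: C5, C3, C1 and C2 belong to the diene, which carries the bromine on C1, and C7 and C6 are the alkene carbons of the amide, with the amide group on C7. The bonds C5-C7 and C2-C6 form. C3-C1 rises to a double bond. C5-C3, C1-C2 and C7-C6 each drop to a single bond.

The transition state in the calculation is exo, with the amide carbonyl group s-cis to the C7-C6 double bond. It and the minima on both sides were optimised at B3LYP-D3(BJ)/def2-SVP, and every other level in this text is a single point on those structures. What has to be known? How high is the barrier at the level of the geometry, what is the reaction energy there, and how far does each number differ at another level? Nothing in the drawing answers these questions.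

The level is B3LYP-D3(BJ)/def2-SVP in the gas phase and the energies are given in electronic energy, unless something else is named; a barrier is counted from the separated molecules. For the height of the saddle point, the calculation gives a barrier of 9.7 kcal/mol in electronic energy above the separated molecules at B3LYP-D3(BJ)/def2-SVP in the gas phase. The step as a whole carries a reaction energy of -48.2 kcal/mol in electronic energy between the separate, relaxed molecules of the two sides at B3LYP-D3(BJ)/def2-SVP in the gas phase.

That is one level. What does another give on these structures? Begin on the same basis set. Here the step has a barrier of 18.5 kcal/mol in electronic energy above the separated molecules at B3LYP/def2-SVP//B3LYP-D3(BJ)/def2-SVP in the gas phase and a reaction energy of -41.2 kcal/mol in electronic energy between the separate, relaxed molecules of the two sides at B3LYP/def2-SVP//B3LYP-D3(BJ)/def2-SVP in the gas phase. Going from B3LYP-D3(BJ)/def2-SVP to B3LYP/def2-SVP//B3LYP-D3(BJ)/def2-SVP, in electronic energy in the gas phase, raises the barrier, counted from the separated molecules, by 8.8 kcal/mol.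

What does a change of basis set alone do to the numbers? The calculation assigns the step a barrier of 13.4 kcal/mol in electronic energy above the separated molecules at B3LYP-D3(BJ)/def2-TZVP//B3LYP-D3(BJ)/def2-SVP in the gas phase and a reaction energy of -40.8 kcal/mol in electronic energy between the separate, relaxed molecules of the two sides at B3LYP-D3(BJ)/def2-TZVP//B3LYP-D3(BJ)/def2-SVP in the gas phase. Going from B3LYP-D3(BJ)/def2-SVP to B3LYP-D3(BJ)/def2-TZVP//B3LYP-D3(BJ)/def2-SVP, in electronic energy in the gas phase, raises the barrier, counted from the separated molecules, by 3.7 kcal/mol.

Three names remain, and each needs its own number. The next differs from the level of the geometry in both functional and basis set. The step comes out with a barrier of 15.3 kcal/mol in electronic energy above the separated molecules at M06-2X/def2-TZVP//B3LYP-D3(BJ)/def2-SVP in the gas phase and a reaction energy of -46.8 kcal/mol in electronic energy between the separate, relaxed molecules of the two sides at M06-2X/def2-TZVP//B3LYP-D3(BJ)/def2-SVP in the gas phase. Going from B3LYP-D3(BJ)/def2-SVP to M06-2X/def2-TZVP//B3LYP-D3(BJ)/def2-SVP, in electronic energy in the gas phase, raises the barrier, counted from the separated molecules, by 5.6 kcal/mol.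

The last two keep the basis set of the geometry's level and change the functional. The calculation has a barrier of 7.8 kcal/mol in electronic energy above the separated molecules at PBE0-D3(BJ)/def2-SVP//B3LYP-D3(BJ)/def2-SVP in the gas phase and a reaction energy of -58.6 kcal/mol in electronic energy between the separate, relaxed molecules of the two sides at PBE0-D3(BJ)/def2-SVP//B3LYP-D3(BJ)/def2-SVP in the gas phase. Going from B3LYP-D3(BJ)/def2-SVP to PBE0-D3(BJ)/def2-SVP//B3LYP-D3(BJ)/def2-SVP, in electronic energy in the gas phase, lowers the barrier, counted from the separated molecules, by 2.0 kcal/mol.

That leaves one name. For this one the step shows a barrier of 13.5 kcal/mol in electronic energy above the separated molecules at ωB97X-D/def2-SVP//B3LYP-D3(BJ)/def2-SVP in the gas phase and a reaction energy of -56.0 kcal/mol in electronic energy between the separate, relaxed molecules of the two sides at ωB97X-D/def2-SVP//B3LYP-D3(BJ)/def2-SVP in the gas phase. Going from B3LYP-D3(BJ)/def2-SVP to ωB97X-D/def2-SVP//B3LYP-D3(BJ)/def2-SVP, in electronic energy in the gas phase, raises the barrier, counted from the separated molecules, by 3.7 kcal/mol.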